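`O=[S:7]1(=O)[CH2:3][CH:1]=[CH:4][CH:2]=[C:5](c2cccc(Cl)c2)[CH2:8]1`

C3-S7 and C8-S7 have to break in this reaction, and every carbon-carbon link of the product already stands in the reactant: `O=[S:7]1(=O)[CH2:3][CH:1]=[CH:4][CH:2]=[C:5](c2cccc(Cl)c2)[CH2:8]1>>O=[S:7]=O.Clc1cccc([C:5](/[CH:2]=[CH:4]\[CH:1]=[CH2:3])=[CH2:8])c1`. As drawn, from left to right, this step is a cheletropic loss of sulfur dioxide from a 2,7-dihydrothiepine 1,1-dioxide to a hexa-1,3,5-triene whose middle double bond is cis along the chain.

What does the reactant hold? It is a seven-membered ring of six carbons and one sulfur, `O=[S:7]1(=O)[CH2:3][CH:1]=[CH:4][CH:2]=[C:5](c2cccc(Cl)c2)[CH2:8]1`. Starting at the sulfur S7, the ring runs through C3, C1, C4, C2, C5 and C8, and C8 closes back onto S7. S7 carries two oxygens, each by a double bond, and its two ring neighbours are the methylene carbons C3 and C8.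

Where are the double bonds of the ring? C1-C4 and C2-C5 are drawn double, and the single bond C4-C2 joins them. C3-C1 and C5-C8 are drawn single.

What sits on the ring carbons? C1, C4 and C2 each bear one hydrogen, and C3 and C8 bear two each. C5 bears no hydrogen. Its substituent is a phenyl ring with a chlorine in the meta position to the point of attachment.

Which bonds of the carbon skeleton change? C3-C1 rises to a double bond, C4-C2 rises to a double bond and C5-C8 rises to a double bond. C1-C4 drops to a single bond, and C2-C5 drops to a single bond.

What is new in the products? S7 departs with both its oxygens as sulfur dioxide, `O=S=O`. The ring is gone, and `[CH2:3]=[CH:1]/[CH:4]=[CH:2]\[C:5](=[CH2:8])c1cccc(Cl)c1` is an open chain of six carbons, with C3 and C8 as its two methylene ends.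

Measured from the reactant at its lowest located minimum, the two barriers share one level, B3LYP-D3(BJ)/def2-SVP, which also gave geometries and harmonic frequencies; the gas counts as ideal, 1 atm, 298.15 K; in this class one molecule passes through the saddle point. A Gibbs free energy of activation adds to the electronic barrier the changes in zero-point energy, thermal enthalpy and, times minus the temperature, entropy. This step's barrier goes from 21.2 kcal/mol in electronic energy to 17.2 kcal/mol in free energy: by -4.0 kcal/mol. One molecule keeps its translation and nearly all its rotation: the entropy term alone comes to -1.9 kcal/mol. -4.0 kcal/mol is the median correction over 109 of the class's steps, and -4.7 kcal/mol to -3.1 kcal/mol holds four in five of them; the step told here lies inside that range. For a further step of the class: its electronic barrier less 4.0 kcal/mol, margin 0.9 kcal/mol: enough in at least four of five counted steps. On this step the rule predicts 17.2 kcal/mol, the calculation finds 17.2 kcal/mol, 0.0 kcal/mol away, inside the margin. On the same geometries the more reliable ωB97M-V/def2-TZVP gives this step an electronic barrier of 38.1 kcal/mol.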